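Notes on one step, for later use: `C[C@H:8](c1ncco1)[OH:1].C[N:7]=[CH2:6]>>C[C:8](c1ncco1)=[O:1].C[NH:7][CH3:6]`.

At first sight the forecaster reasoned that both hydrogens would move in one transition state, with the alcohol going to a ketone and the imine to a secondary amine. Before going on with that, I should read the drawing properly. On the left, C8 carries H8, a methyl group, the oxazole ring and O1, and O1 carries H1. N7 carries a methyl group and is joined by a double bond to C6, a methylene end. On the right, C8 is a ketone carbon that still holds its methyl group and the ring. N7 now holds the former H1, and C6 has become a methyl group on N7. Two bonds form, H8-C6 and H1-N7. Two bonds break, H8-C8 and O1-H1. C8-O1 rises to a double bond and C6-N7 drops to a single bond. The oxazole ring and the two outer methyl groups are drawn alike on both sides.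

The step drawn here, read from left to right, is an uncatalysed transfer of two hydrogens from an alcohol to an imine.

Partner A is `C[C@@H:8]([OH:1])c1ncco1`, which bears O1, H8, C8 and H1, and partner B is `[CH2:6]=[N:7]C`, which bears C6 and N7.

Back to the forecast. The forecaster pictured H8 moving from C8 to C6 as a hydride-like hydrogen. It pictured H1 moving from O1 to N7 as a proton. The forecaster judged that the oxazole ring would have a small effect on the barrier. It argued that the methyl group on C8 would help H8 to leave. The unsubstituted end at C6 should lower the cost of H8 arriving. The forecaster reasoned that poor orbital overlap for the passing hydrogens would make the transfer costly. It also expected the alignment of the two heavy-atom partners to add to that cost. The loss of translational and rotational entropy of two molecules should add further to the free energy. From these costs the forecaster inferred one figure for the barrier. The forecaster expected a central transition state, and it guessed a stretched length for each of H8-C8 and O1-H1.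

Now the questions go to the calculation, one at a time. How far has the carbon-hydrogen bond on C8 stretched? The optimised structures have H8-C8 at 1.11 Å at the reactant end of the path, and the saddle point has H8-C8 at 1.27 Å at the transition state. The forecast of 1.38 Å for H8-C8 turned out 0.11 Å too long.

What about the bond on the oxygen? The computed path starts with O1-H1 at 0.99 Å at the reactant end of the path and reaches O1-H1 at 1.39 Å at the transition state. The forecast of 1.20 Å for O1-H1 turned out 0.19 Å too short.

Now the bonds that form. The saddle point has H8-C6 at 1.54 Å and H1-N7 at 1.13 Å. The relaxed side of the path has H8-C6 at 1.12 Å at the product end of the path and H1-N7 at 1.02 Å.

How far has each bond come? For reading this, the charges are IAO charges and the bond orders are of Wiberg's kind, in the IAO basis, at B3LYP-D3(BJ)/def2-SVP. H8-C8 has made 36% of its change in bond order at the transition state, and H8-C6 has made 34% of its change in bond order. O1-H1 has made 64% of its change in bond order, and H1-N7 has made 64% of its change in bond order. On average the four forming and breaking bonds stand at 50% of their change in bond order. The blind forecast that the transition state would be central holds: this is a central transition state.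

A few more things to keep about that saddle point. The path runs in one stage, and the structure has a single imaginary frequency of 969i cm-1. In that mode, O1-H1 makes up 38% of the stretching of the four forming and breaking bonds in the imaginary mode, while H1-N7 makes up 15% of the stretching of the four forming and breaking bonds in the imaginary mode. The two heavy-atom bonds show a C8-O1 bond order of 1.26 at the transition state and a C6-N7 bond order of 1.48. On charge, partner A has taken up 0.06 e of charge at the transition state, and partner B has given up 0.06 e of charge at the transition state.

Now the climb itself, and the conventions for it: here the level is ωB97M-V/def2-TZVP//B3LYP-D3(BJ)/def2-SVP in the gas phase, energies are told in free energy (harmonic, 1 M) and a barrier is measured from the separated molecules, save where something else is named. Where does the energy go at the saddle point? The 67.0 kcal/mol of electronic energy to distort partner A, the 8.6 kcal/mol of electronic energy to distort partner B and the electronic interaction energy of -58.0 kcal/mol between them add up to the barrier of 17.6 kcal/mol in electronic energy above the separated molecules at B3LYP-D3(BJ)/def2-SVP in the gas phase.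

Two checks on the surroundings come next. Going from the gas phase to the SMD (solvation model based on density) continuum model of acetonitrile at B3LYP-D3(BJ)/def2-SVP, in electronic energy, moves the barrier, counted from the separated molecules, by 0.6 kcal/mol: the two values count as about the same. Going from the gas phase to the SMD (solvation model based on density) continuum model of toluene at B3LYP-D3(BJ)/def2-SVP, in electronic energy, moves the barrier, counted from the separated molecules, by 0.3 kcal/mol: the two values count as about the same.

For the whole step, the calculation has a reaction energy that comes to -8.2 kcal/mol in free energy (harmonic, 1 M) between the separate, relaxed molecules of the two sides at ωB97M-V/def2-TZVP//B3LYP-D3(BJ)/def2-SVP in the gas phase.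

How high is the barrier in free energy? Keeping the structures of the saddle point and of the minima on both sides as B3LYP-D3(BJ)/def2-SVP gave them, the barrier in free energy (harmonic, 1 M) above the separated molecules in the gas phase is 26.4 kcal/mol at B3LYP-D3(BJ)/def2-SVP, 34.1 kcal/mol at B3LYP/6-31G(d), 30.8 kcal/mol at ωB97X-D/def2-SVP, 35.8 kcal/mol at ωB97X-D/def2-TZVP and 38.2 kcal/mol at ωB97M-V/def2-TZVP. The blind forecast of 32.0 kcal/mol for the barrier in free energy (harmonic, 1 M) above the separated molecules at ωB97M-V/def2-TZVP//B3LYP-D3(BJ)/def2-SVP in the gas phase turned out 6.2 kcal/mol too low.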